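`COC(=O)C[C:2]#[N+:7][S-:3].[CH2:1]=[CH2:4]`

Two bonds have to be made, C2-C1 and S3-C4, and the reaction as drawn is `COC(=O)C[C:2]#[N+:7][S-:3].[CH2:1]=[CH2:4]>>COC(=O)C[C:2]1=[N:7][S:3][CH2:4][CH2:1]1`. What do the structures tell before any energy is asked for? On the left, C2 carries the ester side chain through a methylene group and is bonded to N7, which in turn carries S3. The formal charges stand as a plus on N7 and a minus on S3. The other molecule, `[CH2:1]=[CH2:4]`, offers two methylene ends, C1 and C4. C1 goes to C2 and C4 goes to S3, and C1-C4 drops to a single bond. C2-N7, drawn triple on the left, stands double on the right. No atom leaves either molecule. The product `COC(=O)C[C:2]1=[N:7][S:3][CH2:4][CH2:1]1` holds a five-membered ring of C2, N7, S3, C4 and C1, and its drawing carries no formal charges.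

The step drawn here, read from left to right, is a 1,3-dipolar cycloaddition of a nitrile sulfide to an alkene.

What has to be known now? How high does the saddle point stand above the separated molecules, how much energy lies between the two sides, and how far does each answer depend on the level? The structures need a source as well: the saddle point and the minima on both sides were optimised at B3LYP-D3(BJ)/def2-SVP, and every other level named below is a single point on those structures.

For the energies, what follows is electronic energy at B3LYP-D3(BJ)/def2-SVP in the gas phase wherever nothing else is named, with each barrier counted from the separated molecules. The saddle point comes with a barrier of 3.8 kcal/mol in electronic energy above the separated molecules at B3LYP-D3(BJ)/def2-SVP in the gas phase. Across the whole step the calculation finds a reaction energy of -49.0 kcal/mol in electronic energy between the separate, relaxed molecules of the two sides at B3LYP-D3(BJ)/def2-SVP in the gas phase.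

Can these two figures be trusted to stay put when only the basis set is exchanged? A single point at the same functional brings a barrier of 3.6 kcal/mol in electronic energy above the separated molecules at B3LYP-D3(BJ)/6-31G(d)//B3LYP-D3(BJ)/def2-SVP in the gas phase. For the two sides it brings a reaction energy of -50.7 kcal/mol in electronic energy between the separate, relaxed molecules of the two sides at B3LYP-D3(BJ)/6-31G(d)//B3LYP-D3(BJ)/def2-SVP in the gas phase. In electronic energy in the gas phase, the change from B3LYP-D3(BJ)/def2-SVP to B3LYP-D3(BJ)/6-31G(d)//B3LYP-D3(BJ)/def2-SVP moves the barrier, counted from the separated molecules, by 0.2 kcal/mol, which counts as about the same.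

That test left the functional alone, and a sceptic asks next what happens when it is exchanged as well. What does ωB97M-V/def2-TZVP make of those structures? Its single point yields a barrier of 7.9 kcal/mol in electronic energy above the separated molecules at ωB97M-V/def2-TZVP//B3LYP-D3(BJ)/def2-SVP in the gas phase. The two sides stand apart by a reaction energy of -56.0 kcal/mol in electronic energy between the separate, relaxed molecules of the two sides at ωB97M-V/def2-TZVP//B3LYP-D3(BJ)/def2-SVP in the gas phase. In electronic energy in the gas phase, the change from B3LYP-D3(BJ)/def2-SVP to ωB97M-V/def2-TZVP//B3LYP-D3(BJ)/def2-SVP raises the barrier, counted from the separated molecules, by 4.1 kcal/mol.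

One further single point remains to be questioned. Here the saddle point carries a barrier of 9.0 kcal/mol in electronic energy above the separated molecules at ωB97X-D/def2-TZVP//B3LYP-D3(BJ)/def2-SVP in the gas phase. Between the two sides lies a reaction energy of -53.5 kcal/mol in electronic energy between the separate, relaxed molecules of the two sides at ωB97X-D/def2-TZVP//B3LYP-D3(BJ)/def2-SVP in the gas phase. In electronic energy in the gas phase, the change from B3LYP-D3(BJ)/def2-SVP to ωB97X-D/def2-TZVP//B3LYP-D3(BJ)/def2-SVP raises the barrier, counted from the separated molecules, by 5.2 kcal/mol.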